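What happens when this amine splits into two molecules, and what should I keep from it for a further step?

Take the drawing and read off which groups sit on the reacting atoms: `C[CH:3](C)[NH:4][C:6](C)(C)[CH:1](C)C>>C[C:3](C)=[NH+:4][C-:6](C)C.C[CH2:1]C`. In this step, as in every member of its class, a carbon-hydrogen bond forms, a carbon-carbon bond breaks, a carbon-hydrogen bond breaks and a carbon-nitrogen single bond becomes a double bond; the members are steps that start from one molecule, all from two public data sets and recomputed here. The sorting looks at the changing bonds and at which of them share an atom, at nothing beyond in the molecule; the members hold up to 10 non-hydrogen atoms.

The reactant is a secondary amine, and N4 bears one hydrogen and two carbon groups. On one side of it stands C3, which bears two methyl groups and the hydrogen H3. On the other side stands C6, which bears two methyl groups and C1 and has no hydrogen. C1 bears two methyl groups and one hydrogen of its own. The chain from H3 to C1 runs through C3, N4 and C6. These five are the reacting atoms, and at the saddle point they form a ring of five atoms.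

In this step C3-H3 breaks and C1-H3 forms, so the hydrogen changes its carbon. C6-C1 breaks in the same step, which parts the molecule into two. C3-N4 rises to a double bond.

One of the two products is propane, with C1 as its middle carbon and H3 as its new hydrogen. The other is neutral as a whole and carries two formal charges: a positive one on N4 and a negative one on C6, which now bears only its two methyl groups and N4. C3 bears its two methyl groups and the double bond.

B3LYP-D3(BJ)/def2-SVP, gas phase, for energies, geometries and harmonic frequencies alike; in this class one molecule passes through the saddle point, and both barriers count from the minimum at the reactant end of the path. A barrier with zero-point energy is the electronic barrier plus the change in the energy that vibrations retain at absolute zero. This step's barrier goes from 72.6 kcal/mol in electronic energy to 66.6 kcal/mol with zero-point energy: by -6.0 kcal/mol. Over 69 counted steps of the class: a median correction of -5.8 kcal/mol, -6.5 kcal/mol to -4.4 kcal/mol for four in five; this step's correction lies inside that range. A margin of 1.4 kcal/mol around the electronic barrier less 5.8 kcal/mol took in at least four in five of these steps: keep it for a further step. The rule's answer for this step is 66.8 kcal/mol, the calculated barrier 66.6 kcal/mol; they part by 0.2 kcal/mol: inside the margin. B3LYP-D3(BJ)/def2-SVP puts this step's electronic barrier too low: on the same geometries ωB97M-V/def2-TZVP gives 83.6 kcal/mol.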